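I start with what the forecaster had in front of it. It saw the structures, the bonds that change, the level and the medium. It saw no number of the calculation: no energy, no length, no charge. I take the same place for now and read the drawing. The step as drawn runs `CC(=O)/[CH:9]=[N+:3](/C)[CH2-:7].C/[CH:5]=[CH:4]/C=O>>CC(=O)[C@@H:9]1[N:3](C)[CH2:7][C@@H:4](C=O)[C@@H:5]1C`.

The step drawn here, read from left to right, is a 1,3-dipolar cycloaddition of an azomethine ylide to an alkene.

Partner A is `[CH2-:7]/[N+:3](C)=[CH:9]\C(C)=O`, which bears N3, C7 and C9, and partner B is `C/[CH:5]=[CH:4]/C=O`, which bears C4 and C5. Partner A has three atoms in a row: C9, N3 and C7. N3 carries a formal positive charge and C7 a formal negative one. C9 bears the acetyl group. N3 bears a methyl group. C7 is a bare methylene end. In partner B, C5 bears a methyl group and C4 bears the formyl group. Two bonds form, C9-C5 and C7-C4. C5-C4 and C9-N3 each drop to a single bond. The drawn product is a five-membered ring of N3, C7, C4, C5 and C9. That is all the drawing gives me.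

Now the forecaster's reasoning. The forecaster expected the step to release a great deal of energy. It concluded that the transition state would be early, with both forming bonds still long. The forecaster pictured C7 as a bare carbanion end with the largest coefficient in the electron-rich orbital, probably wrongly, as that role more likely falls to the acetyl-bearing C9. From that picture it expected C7 to advance furthest. The forecaster thought that the aldehyde would pull density from C4 and make that carbon the electrophilic one, but that is a mistake: the aldehyde makes the far carbon, C5, the electrophilic one. The acetyl group on C9 should withdraw density as well. The forecaster expected the pairing of C9 with C5 to trail, with the methyl group on C5 as a further hindrance. C7-C4 should be the short contact, and C9-C5 should stay the long one. For the height, the forecaster expected a moderate electronic barrier for a stabilised ylide. It reasoned that bringing two molecules together would cost a great deal of entropy. It expected the free-energy barrier to carry that cost.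

I leave the forecast there and open the calculation. Unless something else is named, barriers are counted from the separated molecules and given in free energy (harmonic, 1 atm), in the gas phase, at ωB97M-V/def2-TZVP//B3LYP-D3(BJ)/def2-SVP.

The height comes first. The calculation arrives at a barrier that comes to 15.3 kcal/mol in free energy (harmonic, 1 atm) above the separated molecules at ωB97M-V/def2-TZVP//B3LYP-D3(BJ)/def2-SVP in the gas phase. The blind forecast of 23.0 kcal/mol for the barrier in free energy (harmonic, 1 atm) above the separated molecules at ωB97M-V/def2-TZVP//B3LYP-D3(BJ)/def2-SVP in the gas phase turned out 7.7 kcal/mol too high. What about the two ends of the path? The step carries a -33.5 kcal/mol reaction energy in free energy (harmonic, 1 atm) between the separate, relaxed molecules of the two sides at ωB97M-V/def2-TZVP//B3LYP-D3(BJ)/def2-SVP in the gas phase. And how does it get there? Along the path the bonds change in one stage.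

Next I go to the geometry of the saddle point, one contact at a time. The optimised structure has a C9-C5 distance of 2.19 Å at the transition state. The forecast of 2.60 Å for C9-C5 turned out 0.41 Å too long. The other contact comes out as a C7-C4 distance of 2.41 Å. The forecast of 2.20 Å for C7-C4 turned out 0.21 Å too short. I set the two side by side: C9-C5 at the transition state, 2.19 Å, is shorter than C7-C4, 2.41 Å. For scale, the product end of the path has a C9-C5 distance of 1.55 Å at the product end of the path and a C7-C4 distance of 1.57 Å.

Now the electrons. Partner A has the HOMO of partner A at -5.2 eV at B3LYP-D3(BJ)/def2-SVP and the LUMO of partner A at -1.3 eV at B3LYP-D3(BJ)/def2-SVP. Partner B has the HOMO of partner B at -6.9 eV at B3LYP-D3(BJ)/def2-SVP and the LUMO of partner B at -1.8 eV at B3LYP-D3(BJ)/def2-SVP. Which orbital pair sits closer? The gap from the HOMO of partner B to the LUMO of partner A at B3LYP-D3(BJ)/def2-SVP, 5.7 eV, is larger than the gap from the HOMO of partner A to the LUMO of partner B at B3LYP-D3(BJ)/def2-SVP, 3.4 eV. I need a measure before I follow the charge. The bond orders are of Wiberg's kind, in the IAO basis and the charges are IAO charges, at B3LYP-D3(BJ)/def2-SVP. Partner A has given up 0.24 e of charge at the transition state, and partner B has taken up 0.24 e of charge at the transition state.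

What does reaching the saddle point cost each partner? The electronic distortion energy of partner A at B3LYP-D3(BJ)/def2-SVP in the gas phase, 11.2 kcal/mol, is smaller than that of partner B, 12.3 kcal/mol. The two partners also feel an electronic interaction energy of -28.6 kcal/mol between the two distorted partners at the transition state at B3LYP-D3(BJ)/def2-SVP in the gas phase.

Last come the bonds themselves. The forming bonds show a C9-C5 bond order of 0.40 at the transition state and a C7-C4 bond order of 0.25. The bonds inside the partners show a C5-C4 bond order of 1.41 and a C7-N3 bond order of 1.43. C9-C5 stands at 39% of its change in bond order, and C7-C4 stands at 24% of its change in bond order. On average the two forming bonds stand at 32% of their change in bond order. The pair of forming bonds has a synchronicity of 0.77 at the transition state.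

That leaves the look of the transition state. The blind forecast that the transition state would be early holds: the transition state is early.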